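The forecaster could see the drawing and the list of bonds that change, and it could see no number from the calculation. The drawing is `[CH:3]#[N+:4][NH-:2].C/[CH:8]=[CH:9]/OC(F)(F)F>>C[C@H:8]1[CH:3]=[N:4][NH:2][C@@H:9]1OC(F)(F)F`. The step drawn here, read from left to right, is a 1,3-dipolar cycloaddition of a nitrile imine to an alkene. Partner A is `[CH:3]#[N+:4][NH-:2]`, which bears N2, C3 and N4, and partner B is `C/[CH:8]=[CH:9]/OC(F)(F)F`, which bears C8 and C9. Two bonds form, C3-C8 and N2-C9, and the atoms C3, N4, N2, C9 and C8 close into a five-membered ring. C8-C9 drops to a single bond, and C3-N4 drops from a triple to a double bond. The methyl group stands on C8, and the oxygen carrying the trifluoromethyl group stands on C9.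

The forecaster started from that oxygen. It reasoned that donation from the oxygen would make C8 the nucleophilic end of the double bond. It thought the trifluoromethyl group would pull back some of that donation. C8 should then attack C3, the electrophilic carbon of the dipole. The forecaster judged the unsubstituted dipole to be highly reactive, and it expected a low barrier from the complex for that reason. A low barrier and a strongly exothermic step should give an early transition state with long forming bonds. The forecaster expected C3-C8 to be noticeably shorter than N2-C9 at that point, driven by the nucleophilic C8 end.

Now to the energies. For these, the level is ωB97M-V/def2-TZVP//B3LYP-D3(BJ)/def2-SVP in the gas phase, the energies are given in electronic energy and a barrier is counted from the complex of the two partners, unless something else is named. A chemist would look at the frontier orbitals of the two molecules on their own, so those come here. Partner A has the HOMO of partner A at -6.5 eV at B3LYP-D3(BJ)/def2-SVP and the LUMO of partner A at -0.7 eV at B3LYP-D3(BJ)/def2-SVP. Partner B has the HOMO of partner B at -7.0 eV at B3LYP-D3(BJ)/def2-SVP and the LUMO of partner B at 0.2 eV at B3LYP-D3(BJ)/def2-SVP. Pairing the two across, the gap from the HOMO of partner B to the LUMO of partner A at B3LYP-D3(BJ)/def2-SVP, 6.3 eV, is smaller than the gap from the HOMO of partner A to the LUMO of partner B at B3LYP-D3(BJ)/def2-SVP, 6.7 eV.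

Getting the partners into position has a price, and the electronic distortion energy of partner A at B3LYP-D3(BJ)/def2-SVP in the gas phase, 13.0 kcal/mol, is larger than that of partner B, 6.7 kcal/mol. Once bent, the two meet with an electronic interaction energy of -12.8 kcal/mol between the two distorted partners at the transition state at B3LYP-D3(BJ)/def2-SVP in the gas phase. The 13.0 kcal/mol of electronic energy to distort partner A, the 6.7 kcal/mol of electronic energy to distort partner B and the electronic interaction energy of -12.8 kcal/mol between them add up to the barrier of 6.9 kcal/mol in electronic energy above the separated molecules at B3LYP-D3(BJ)/def2-SVP in the gas phase. For the step as a whole, the climb comes out as a barrier of 13.7 kcal/mol in electronic energy above the complex of the two partners at ωB97M-V/def2-TZVP//B3LYP-D3(BJ)/def2-SVP in the gas phase. The blind forecast of 10.0 kcal/mol for the barrier in electronic energy above the complex of the two partners at ωB97M-V/def2-TZVP//B3LYP-D3(BJ)/def2-SVP in the gas phase was 3.7 kcal/mol too low. Over the full length of the path, the calculation has a reaction energy of -67.1 kcal/mol in electronic energy between the minima at the two ends of the path at ωB97M-V/def2-TZVP//B3LYP-D3(BJ)/def2-SVP in the gas phase. The path runs in one stage.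

Next comes the geometry at the top of the climb, beginning with the carbon-carbon contact. The optimised structure has C3-C8 at 2.23 Å at the transition state. The forecast of 2.20 Å for C3-C8 was 0.03 Å too short, which counts as a hit. The finished ring has C3-C8 at 1.51 Å at the product end of the path.

On the nitrogen side, the optimised structure has N2-C9 at 2.45 Å at the transition state. The forecast of 2.45 Å for N2-C9 was exactly right, which counts as a hit. In the finished ring, the calculation has N2-C9 at 1.43 Å at the product end of the path.

Lengths alone leave open how far the electrons have moved, so bond orders come in here. Here, by bond order is meant the Wiberg bond order in the IAO basis, by charge the IAO charge, at B3LYP-D3(BJ)/def2-SVP. The new contacts show a bond order of 0.29 for C3-C8 at the transition state and a bond order of 0.21 for N2-C9. The bonds that the partners bring with them show a bond order of 2.08 for C3-N4, a bond order of 1.60 for C8-C9 and a bond order of 1.49 for N4-N2. C3-C8 stands at 29% of its change in bond order, and N2-C9 stands at 19% of its change in bond order. On average the two forming bonds stand at 24% of their change in bond order. The blind forecast that the transition state would be early holds: the transition state is early.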